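I start with the drawings. The cyanomethyl member pairs the nitrile sulfide `N#CC[C:6]#[N+:8][S-:3]` with the enone `C[C:9]1=[CH:2]CCC1=O`. The difluoromethyl member brings `FC(F)[C:6]#[N+:8][S-:3]` to the same enone. In each dipole, C6, N8 and S3 form a chain. The enone has a five-membered ring. C9 carries the methyl and stands next to the carbonyl carbon. C2 carries one hydrogen. I commit to the connections: C6-C9 forms and S3-C2 forms. C9-C2 drops to a single bond, and C6-N8 drops from a triple to a double bond.

The one change sits on C6, an atom that takes a new bond. In one member a methylene stands between C6 and a cyano group. In the other, two fluorines sit on the carbon bound to C6.

Now I turn to what a forecaster made of this. The forecaster reasoned that the enone would be the electron-poor partner and that the dipole would feed electrons into it. The forecaster expected anything pulling density out of the dipole to raise the barrier. It reasoned that two fluorines on the carbon next to C6 would withdraw more strongly than one cyano group a methylene away. The two fluorines should also meet resistance at the forming C6-C9 bond from the methyl on C9 and the ring carbonyl. The forecaster concluded that the cyanomethyl member would have the lower barrier. The forecaster reasoned that the gap would stay limited for two saturated one-carbon spacers.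

Barriers are counted from the separated molecules; unless something else is named they are given in electronic energy, in the gas phase, at ωB97M-V/def2-TZVP//B3LYP-D3(BJ)/def2-SVP. The blind forecast that the cyanomethyl member would have the lower barrier holds: the barrier in electronic energy above the separated molecules at ωB97M-V/def2-TZVP//B3LYP-D3(BJ)/def2-SVP in the gas phase for the difluoromethyl member, 4.6 kcal/mol, is higher than that for the cyanomethyl member, 3.2 kcal/mol. The barrier in electronic energy above the separated molecules at ωB97M-V/def2-TZVP//B3LYP-D3(BJ)/def2-SVP in the gas phase of the difluoromethyl member lies 1.4 kcal/mol above that of the cyanomethyl member. On the size of that gap, the blind forecast of 1.5 kcal/mol for the gap by which the cyanomethyl member would lie below the other, both barriers taken in electronic energy above the separated molecules at ωB97M-V/def2-TZVP//B3LYP-D3(BJ)/def2-SVP in the gas phase, came out 0.1 kcal/mol too large, which counts as a hit.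

Now each transition state, bond by bond. The group stands on C6. The bond to ask about next is C6-C9. The calculation places 2.28 Å for C6-C9 and 2.58 Å for S3-C2 at the transition state of the cyanomethyl member. Beside it stands 2.26 Å for C6-C9 and 2.63 Å for S3-C2 at the transition state of the difluoromethyl member. Bond orders are Wiberg bond orders in the IAO basis, at B3LYP-D3(BJ)/def2-SVP. The two members are about the same in the C6-C9 distance, the share of its change in bond order that C6-C9 has made and the share of its change in bond order that S3-C2 has made, all at the transition state.

I turn to the other new bond. For that distance, S3-C2 at the transition state of the difluoromethyl member, 2.63 Å, is longer than that bond at the transition state of the cyanomethyl member, 2.58 Å. Where on the path do the two saddle points sit? The transition state is early in both members.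

And where does the step end? The reaction energy in electronic energy between the separate, relaxed molecules of the two sides at ωB97M-V/def2-TZVP//B3LYP-D3(BJ)/def2-SVP in the gas phase for the difluoromethyl member, -52.5 kcal/mol, is higher than that for the cyanomethyl member, -53.6 kcal/mol.

One last look at the barriers. The barrier in electronic energy above the separated molecules at B3LYP-D3(BJ)/def2-SVP in the gas phase for the difluoromethyl member, -0.2 kcal/mol, is higher than that for the cyanomethyl member, -1.5 kcal/mol.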